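`Fc1cccc(/[CH:5]=[CH:1]/[CH2:3][B:8](F)F)c1`

Notes to self on this step. Read the drawing first. B8 carries two fluorine atoms and sits on C3, a methylene carbon. C3 is joined to C1, and C1 is double-bonded to C5. C5 bears the aryl ring, which has its fluorine in the meta position. The drawn reaction is `Fc1cccc(/[CH:5]=[CH:1]/[CH2:3][B:8](F)F)c1>>Fc1cccc([C@@H:5]([B:8](F)F)[CH:1]=[CH2:3])c1`. As drawn, from left to right, this step is a 1,3-borotropic shift of an allylboron compound. On the right-hand side B8 sits on C5, next to the aryl ring, and C3 is the methylene end of a vinyl group. So B8-C5 forms and B8-C3 breaks, while C1-C5 drops to a single bond and C3-C1 rises to a double bond.

From these structures the forecaster pictured boron bridging C3 and C5 in a closed cyclic arrangement. It reasoned that a free allyl anion or cation would cost far more than that bridged geometry. The forecaster concluded that the path should run in one stage. It argued that the fluorine atoms on boron would make it less electrophilic and would raise the barrier. The forecaster reasoned that the conjugation between ring and alkene in the reactant would be lost in the product. It inferred that the product would be less stable than the reactant and that the transition state should be late. The forecaster assumed that boron would begin to leave C3 before it engaged C5. That should make the breaking bond change ahead of the forming one. The forecaster judged that the intrinsic cost of the shift and the lost conjugation would both go into the barrier.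

Now along the path. Here energies are given in electronic energy at B3LYP-D3(BJ)/def2-SVP in the gas phase and a barrier is counted from the minimum at the reactant end of the path, unless something else is named. The bond orders are of Wiberg's kind, in the IAO basis and the charges are IAO charges. The two boron bonds to watch are B8-C5 and B8-C3: the point at 3% of the stretch of the path in which the bonds change has an electronic energy at B3LYP-D3(BJ)/def2-SVP in the gas phase of 12.5 kcal/mol above the minimum at the reactant end of the path, with 2.51 Å for B8-C5 (bond order 0.09), 1.57 Å for B8-C3 (0.93). Then the same pair, B8-C5 and B8-C3, at the next point to look at: the point at 56% of that stretch has an energy of 32.8 kcal/mol, with 1.81 Å for B8-C5 (bond order 0.53), 1.87 Å for B8-C3 (0.49). The point at 56% of that stretch is not the path's end: its energy stands 26.3 kcal/mol above the minimum at the product end of the path. The step has a reaction energy of 6.5 kcal/mol in electronic energy between the minima at the two ends of the path at B3LYP-D3(BJ)/def2-SVP in the gas phase.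

How high is the barrier? The calculation gives a barrier of 31.5 kcal/mol in electronic energy above the minimum at the reactant end of the path at ωB97M-V/def2-TZVP//B3LYP-D3(BJ)/def2-SVP in the gas phase. Beside it stands a barrier of 32.8 kcal/mol in electronic energy above the minimum at the reactant end of the path at B3LYP-D3(BJ)/def2-SVP in the gas phase. The blind forecast of 24.0 kcal/mol for the barrier in electronic energy above the minimum at the reactant end of the path at B3LYP-D3(BJ)/def2-SVP in the gas phase proved 8.8 kcal/mol too low.

Where does the transition state lie? The blind forecast that the transition state would be late does not hold: at the transition state the two forming and breaking bonds stand, on average, at 53% of their change in bond order; under 40% counts as early and over 60% as late, so it is central; the per cent of the stretch measures something else, the place on the way.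

Do B8-C5 and B8-C3 change together or one after the other? The blind forecast that B8-C3 would change before B8-C5 along the path stays open: the calculation does not settle it. The forecast that the path would run in one stage holds: along the path the bonds change in one stage.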